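`CN=[C:1]=[N:2][C:4](C)=[C:9]=O`

A: One bond has to be made, C9-C1, and as drawn nothing has to be broken. The reactant is `CN=[C:1]=[N:2][C:4](C)=[C:9]=O`. C9 is the ketene carbon, bonded to C4 and to its oxygen. C1 is the central carbon of the carbodiimide unit, held between N2 and the nitrogen that bears a methyl group.

B: How are the two ends connected?

A: Through C4 and N2. C9 is bonded to C4, C4 carries a methyl group and is bonded to N2, and N2 is bonded to C1. Once C9-C1 forms, the chain is closed, and the product is `C/N=[c:1]1\[c:9](=O)[c:4](C)[n:2]1`.

B: And at the saddle point?

A: There the reacting atoms C1, N2, C4 and C9 form a ring of four atoms. The methylimino group stays outside on C1, and the oxygen stays on C9.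

B: Then the open questions are energies. How high is the climb to that ring closure? Does the number move when the same structures are evaluated at another level? State your convention before you quote anything.

A: For everything I quote, the level is B3LYP-D3(BJ)/def2-SVP in the gas phase and the energies are given in electronic energy, unless something else is named; a barrier is counted from the minimum at the reactant end of the path. The saddle point and the minima on both sides were optimised there, and the other levels are single points on those structures. At the geometry's own level the ring closure comes out with a barrier of 31.7 kcal/mol in electronic energy above the minimum at the reactant end of the path at B3LYP-D3(BJ)/def2-SVP in the gas phase.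

B: And between the two ends of the path?

A: The calculation finds a 1.2 kcal/mol reaction energy in electronic energy between the minima at the two ends of the path at B3LYP-D3(BJ)/def2-SVP in the gas phase.

B: Take the level closest in name next.

A: For the closure it has a barrier of 32.4 kcal/mol in electronic energy above the minimum at the reactant end of the path at B3LYP/def2-SVP//B3LYP-D3(BJ)/def2-SVP in the gas phase. As for the shift, set against B3LYP-D3(BJ)/def2-SVP, B3LYP/def2-SVP//B3LYP-D3(BJ)/def2-SVP moves the barrier, counted from the minimum at the reactant end of the path, by 0.7 kcal/mol, which counts as about the same, both in electronic energy in the gas phase. The two minima are then separated by a 1.8 kcal/mol reaction energy in electronic energy between the minima at the two ends of the path at B3LYP/def2-SVP//B3LYP-D3(BJ)/def2-SVP in the gas phase.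

B: Now the remaining level. What does it make of the same saddle point?

A: The same closure carries a barrier of 34.5 kcal/mol in electronic energy above the minimum at the reactant end of the path at M06-2X/def2-TZVP//B3LYP-D3(BJ)/def2-SVP in the gas phase. Here, set against B3LYP-D3(BJ)/def2-SVP, M06-2X/def2-TZVP//B3LYP-D3(BJ)/def2-SVP raises the barrier, counted from the minimum at the reactant end of the path, by 2.7 kcal/mol, both in electronic energy in the gas phase.

B: And its reaction energy?

A: For the two ends it returns a -1.1 kcal/mol reaction energy in electronic energy between the minima at the two ends of the path at M06-2X/def2-TZVP//B3LYP-D3(BJ)/def2-SVP in the gas phase.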